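Let us put the two structures side by side and read them slowly. On the left we have `C=[C:6](C)[O:5][NH:2][N:1]=[O:7]`, on the right `C=[C:6](C)[N+:1](=[O:7])[NH:2][O-:5]`.

C6 is the inner carbon of an isopropenyl group: it carries a methyl group, a double bond to a terminal methylene, and in the reactant a single bond to O5. O5 is bonded to N2, N2 bears one hydrogen and is bonded to N1, and N1 ends the chain with a double bond to O7. The chain thus runs from C6 through O5 and N2 to N1, with O7 hanging on the end as a nitroso oxygen.

In the product C6 keeps its methyl group and its methylene, but its third partner is now N1. N1 is drawn with a positive formal charge and still holds O7 and N2. O5 stays on N2 and is drawn with a negative formal charge. As drawn, then, the isopropenyl group moves along the chain: C6-O5 breaks and C6-N1 forms. The link from O5 over N2 to N1 stays in place throughout, so the reacting atoms C6, O5, N2 and N1 close a ring of four atoms at the transition state.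

What do we want to know? How high is the barrier for such a shift? Where on the path does the transition state lie? How do the lengths of C6-O5 and C6-N1 stand on the way up, and how at the end? And does the path run through any resting place?

Two conventions, so that we all speak of the same things: by bond order is meant the Wiberg bond order in the IAO basis. And for energies, unless something else is named, an energy here is an electronic energy at B3LYP-D3(BJ)/def2-SVP in the gas phase, and a barrier is counted from the minimum at the reactant end of the path.

Now we walk along the path from the reactant end and keep our eyes on C6 and its two partners, O5 and N1. On the way up, 24% into the stretch of the path in which the bonds change, the electronic energy at B3LYP-D3(BJ)/def2-SVP in the gas phase stands at 38.5 kcal/mol above the minimum at the reactant end of the path; C6-N1 is 2.10 Å long (bond order 0.16), C6-O5 is 1.69 Å long (0.73).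

Next we ask where the top is. In the calculation the transition state lies at 44% of the stretch of the path in which the bonds change, and judged by how far the bond changes have come, the transition state is central. For the state of the two bonds there, C6-O5 is further along than C6-N1 at the transition state. Each bond also has its own midpoint on the path: C6-O5 is half changed at 39% of the stretch of the path in which the bonds change, and C6-N1 is half changed at 51% of that stretch.

Is there a stop anywhere between the two ends? According to the computed profile, the path runs in one stage.

How high is the top, then? The path's own summit corresponds to a barrier in electronic energy above the minimum at the reactant end of the path at B3LYP-D3(BJ)/def2-SVP in the gas phase that comes to 49.1 kcal/mol. Single points on the same geometries yield a barrier in electronic energy above the minimum at the reactant end of the path at ωB97M-V/def2-TZVP//B3LYP-D3(BJ)/def2-SVP in the gas phase that comes to 55.2 kcal/mol.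

What remains is the far side. There we look once again at C6, now with N1 as its partner and O5 left on N2, and we ask where the atoms have settled and where the energy stands: 100% into the stretch of the path in which the bonds change, the electronic energy at B3LYP-D3(BJ)/def2-SVP in the gas phase stands at 12.3 kcal/mol above the minimum at the reactant end of the path; C6-N1 is 1.50 Å long (bond order 0.88), C6-O5 is 2.51 Å long (0.01).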